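I begin with the drawing: `Br[c:7]1o[cH:1][cH:6][cH:8]1.CC(=O)OC[CH:2]=[O:9]>>CC(=O)OC[C@@H:2]1[C@H:1]2O[C@:7](Br)([CH:8]=[CH:6]2)[O:9]1`. Bromine stands on C7, and C7 is bound to the ring oxygen. C1 is the other carbon next to that oxygen, and it carries hydrogen. C6 and C8 complete the five-membered ring. On the other molecule, C2 is the aldehyde carbon. It is double-bonded to O9 and carries the acetoxymethyl group. Two bonds form: C1-C2 and C7-O9. C1-C6 drops to a single bond, C8-C7 drops to a single bond, and C6-C8 rises to a double bond. C2-O9 drops to a single bond. So C1 and C7 are the ends of a four-atom unit, and C2 and O9 are the two-atom partner.

As drawn, from left to right, this step is a hetero-Diels-Alder reaction of a diene with a heterodienophile.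

The transition state is endo, and its reacting atoms form a ring of six atoms. What should this cost? The forecaster reasoned that the furan must give up the stabilisation of its ring. It judged the carbonyl group to be a poor two-atom partner. The forecaster expected its strong carbon-oxygen double bond to be only partly repaid by the new bridging bond. It expected both costs to appear in the barrier. The forecaster expected the ring's loss to nearly cancel the gain from two new sigma bonds. The product should then lie below the separated molecules.

Now I need a convention: unless the sentence names something else, read every energy as electronic energy at ωB97M-V/def2-TZVP on geometries from B3LYP-D3(BJ)/def2-SVP in the gas phase and every barrier as measured from the separated molecules. I start with the bare climb, and the calculation arrives at a barrier that comes to 21.7 kcal/mol in electronic energy above the separated molecules at ωB97M-V/def2-TZVP//B3LYP-D3(BJ)/def2-SVP in the gas phase.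

The blind forecast of 31.0 kcal/mol for the barrier in electronic energy above the separated molecules at ωB97M-V/def2-TZVP//B3LYP-D3(BJ)/def2-SVP in the gas phase came out 9.3 kcal/mol too high.

I move on to zero-point energy, where I get a barrier that comes to 23.3 kcal/mol in electronic energy with zero-point energy above the separated molecules at ωB97M-V/def2-TZVP//B3LYP-D3(BJ)/def2-SVP in the gas phase. At B3LYP-D3(BJ)/def2-SVP in the gas phase, electronic energy with zero-point energy in place of electronic energy raises the barrier, counted from the separated molecules, by 1.6 kcal/mol.

Enthalpy is my next stop, and there I find a barrier that comes to 22.6 kcal/mol in enthalpy above the separated molecules at ωB97M-V/def2-TZVP//B3LYP-D3(BJ)/def2-SVP in the gas phase. At B3LYP-D3(BJ)/def2-SVP in the gas phase, enthalpy in place of electronic energy moves the barrier, counted from the separated molecules, by 0.9 kcal/mol: the two values count as about the same.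

Now the quantity a rate depends on. The free energy of activation is the difference in free energy between the saddle point and the starting molecules. I take the harmonic treatment and write down a barrier that comes to 36.8 kcal/mol in free energy (harmonic, 1 atm) above the separated molecules at ωB97M-V/def2-TZVP//B3LYP-D3(BJ)/def2-SVP in the gas phase. At B3LYP-D3(BJ)/def2-SVP in the gas phase, free energy (harmonic, 1 atm) in place of electronic energy raises the barrier, counted from the separated molecules, by 15.1 kcal/mol.

I treat the low modes differently and reach a barrier that comes to 37.6 kcal/mol in free energy (low modes after Grimme, 1 atm) above the separated molecules at ωB97M-V/def2-TZVP//B3LYP-D3(BJ)/def2-SVP in the gas phase. At B3LYP-D3(BJ)/def2-SVP in the gas phase, free energy (low modes after Grimme, 1 atm) in place of electronic energy raises the barrier, counted from the separated molecules, by 15.9 kcal/mol.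

One switch is left, the standard state. For the harmonic case I note a barrier that comes to 34.9 kcal/mol in free energy (harmonic, 1 M) above the separated molecules at ωB97M-V/def2-TZVP//B3LYP-D3(BJ)/def2-SVP in the gas phase. For the Grimme case I note a barrier that comes to 35.7 kcal/mol in free energy (low modes after Grimme, 1 M) above the separated molecules at ωB97M-V/def2-TZVP//B3LYP-D3(BJ)/def2-SVP in the gas phase.

Next I freeze the structures and vary the method. With the saddle point and the minima on both sides kept as optimised at B3LYP-D3(BJ)/def2-SVP, the barrier in electronic energy above the separated molecules in the gas phase comes to 19.4 kcal/mol at B3LYP-D3(BJ)/def2-SVP, 25.1 kcal/mol at B3LYP/6-31G(d), 19.2 kcal/mol at M06-2X/6-31G(d), 23.2 kcal/mol at M06-2X/def2-TZVP and 21.7 kcal/mol at ωB97M-V/def2-TZVP.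

I compare each with the geometry's own level. To begin, in electronic energy in the gas phase, the change from B3LYP-D3(BJ)/def2-SVP to B3LYP/6-31G(d)//B3LYP-D3(BJ)/def2-SVP raises the barrier, counted from the separated molecules, by 5.7 kcal/mol. Second, in electronic energy in the gas phase, the change from B3LYP-D3(BJ)/def2-SVP to M06-2X/6-31G(d)//B3LYP-D3(BJ)/def2-SVP moves the barrier, counted from the separated molecules, by 0.2 kcal/mol: the two values count as about the same. Third, in electronic energy in the gas phase, the change from B3LYP-D3(BJ)/def2-SVP to M06-2X/def2-TZVP//B3LYP-D3(BJ)/def2-SVP raises the barrier, counted from the separated molecules, by 3.8 kcal/mol.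

Last, I ask where the step leads. I find a reaction energy of 0.8 kcal/mol in electronic energy between the minima at the two ends of the path at ωB97M-V/def2-TZVP//B3LYP-D3(BJ)/def2-SVP in the gas phase. I also find a reaction energy of 7.0 kcal/mol in electronic energy between the minima at the two ends of the path at B3LYP-D3(BJ)/def2-SVP in the gas phase. The separated species give a reaction energy of -2.7 kcal/mol in electronic energy between the separate, relaxed molecules of the two sides at ωB97M-V/def2-TZVP//B3LYP-D3(BJ)/def2-SVP in the gas phase.

The blind forecast of -5.0 kcal/mol for the reaction energy in electronic energy between the separate, relaxed molecules of the two sides at ωB97M-V/def2-TZVP//B3LYP-D3(BJ)/def2-SVP in the gas phase came out 2.3 kcal/mol too low.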